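Let us put on the board what the forecaster had to work with: the drawn structures, the list of bonds that change, the level and the medium. It had no geometry and no energy. The reactant is `[H]/N=C(\C)C(C)(N)C(O)O` and the product is `CC(N)C(C)(N)C(=O)O`. With labels the step reads `[H]/[N:3]=[C:6](\C)C(C)(N)[CH:9](O)[OH:7]>>CC(N)([CH:6](C)[NH2:3])[C:9](O)=[O:7]`. C9 carries two hydroxyl groups and the hydrogen H9. One carbon with a methyl and an amino group separates C9 from the imine carbon C6. Two hydrogens move. C9-H9 breaks and C6-H9 forms. O7-H7 breaks and N3-H7 forms.

Now the reasoning that came out of that. The forecaster pictured H9 leaving C9 as a hydride-like hydrogen. It reasoned that H7 would travel as a proton from the hydroxyl oxygen to the imine nitrogen. To the forecaster the geometry should be the costly part. It thought that H9 would have to cross between two carbons held apart by a single atom, through a small and badly bent arrangement. It reasoned that the proton's own route would be comfortable, but that it would be tied to the awkward motion of H9. Neutral, uncatalysed shifts of this sort were expected to cost a great deal, and the barrier was guessed from that. On the look of the saddle point, the forecaster argued that a release of energy would be offset by the difficult hydride motion. It also assumed that the proton would run ahead of the hydride. From these two thoughts it concluded that the transition state should be central. The new bond from H9 to the imine carbon was expected to be still long there. The bond from H7 to its oxygen was expected to be only somewhat stretched.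

We turn to the calculation, geometry before energy. The reacting atoms form a ring of six atoms at the transition state. The bond that H9 is making comes first, and the optimised saddle point has C6-H9 at 1.81 Å at the transition state. The forecast of 1.40 Å for C6-H9 is 0.41 Å shorter than the calculated value. The bond that H9 is leaving stands beside it, with C9-H9 at 1.42 Å. Next we ask where the proton sits. On the oxygen side we find O7-H7 at 1.68 Å. Regarding this distance, the forecast of 1.10 Å for O7-H7 is 0.58 Å shorter than the calculated value. On the nitrogen side the same structure shows N3-H7 at 1.06 Å.

Lengths are one way of asking how far each bond has come, and bond orders are another. A word on definitions: bond orders are Wiberg bond orders in the IAO basis and charges are IAO charges, at B3LYP-D3(BJ)/def2-SVP. For the proton, O7-H7 has covered 84% of the way to its product bond order at the transition state, and N3-H7 has covered 80% of the way to its product bond order. For the other hydrogen, C9-H9 has covered 43% of the way to its product bond order, and C6-H9 has covered 27% of the way to its product bond order. If we look at the four at once, on average the four forming and breaking bonds stand at 58% of their change in bond order. As to the position of the saddle point along the path, the blind forecast that the transition state would be central holds: this is a central transition state.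

What remains is the height of the climb. For the energies, the level is ωB97M-V/def2-TZVP//B3LYP-D3(BJ)/def2-SVP in the gas phase and the energies are given in electronic energy, unless something else is named; a barrier is counted from the minimum at the reactant end of the path. From the reactant minimum to this six-atom ring the computed path has a barrier in electronic energy above the minimum at the reactant end of the path at ωB97M-V/def2-TZVP//B3LYP-D3(BJ)/def2-SVP in the gas phase that comes to 48.1 kcal/mol. The blind forecast of 40.0 kcal/mol for the barrier in electronic energy above the minimum at the reactant end of the path at ωB97M-V/def2-TZVP//B3LYP-D3(BJ)/def2-SVP in the gas phase lies 8.1 kcal/mol under the calculated value.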